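`C[C:9]1=[CH:4][C@@H:2](c2ccncc2)[O:8]1`

In the structures as drawn, a methyl group sits on C9 and a pyridine ring on C2, joined through the ring carbon opposite its nitrogen, while C4, the atom between them, carries a single hydrogen. The reaction is `C[C:9]1=[CH:4][C@@H:2](c2ccncc2)[O:8]1>>C[C:9](/[CH:4]=[CH:2]/c1ccncc1)=[O:8]`. The step drawn here, read from left to right, is a four-electron ring opening of a 2H-oxete. The reactant `C[C:9]1=[CH:4][C@@H:2](c2ccncc2)[O:8]1` holds a four-membered ring of three carbons and one oxygen: O8 is bonded to C2 and to C9, C2 to C4, and C4 to C9 by the one double bond of the ring. C9 is an alkene carbon that bears the ring oxygen and the methyl group, and C4 is the alkene carbon with the hydrogen. C2 is the saturated ring carbon. It bears four different substituents, namely O8, C4, the pyridine ring and a hydrogen, and it is drawn as a stereocentre of one definite configuration. The bonds from the methyl group to C9 and from the pyridine ring to C2 stand unchanged on both sides of the arrow. Four bonds change, all of them in the ring. O8-C2 breaks, and no bond forms between atoms that were unbonded in the reactant. O8-C9 rises to a double bond, C4-C2 rises to a double bond, and C9-C4 drops to a single bond. The product `C[C:9](=[O:8])/[CH:4]=[CH:2]/c1ccncc1` is an open-chain ketone: a new carbonyl group at C9, which bears the methyl group, and a new alkene C4-C2, drawn trans, with a hydrogen on each of its carbons and the pyridine ring on C2. Electronic energies in the gas phase, barriers from the reactant at its lowest located minimum; both levels on geometries from B3LYP-D3(BJ)/def2-SVP. This step's barrier reads 19.9 kcal/mol at B3LYP-D3(BJ)/def2-SVP and 23.8 kcal/mol at ωB97M-V/def2-TZVP, a move by +3.9 kcal/mol. Its class, 206 steps computed alike, has a median of +3.3 kcal/mol for that change, with eight of ten from +2.5 kcal/mol to +4.7 kcal/mol: this step lies inside that span. The barrier at B3LYP-D3(BJ)/def2-SVP with the class's median added came within 1.4 kcal/mol of the barrier at ωB97M-V/def2-TZVP in eight of ten or more of these steps: allow for as much on a next step of the class. On this step itself 19.9 kcal/mol with the median added gives 23.2 kcal/mol, 0.6 kcal/mol from the 23.8 kcal/mol at ωB97M-V/def2-TZVP: within that allowance.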